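`C[N:9]=[N+:5]=[N-:3].C[C:1]#[C:4]c1cccc(F)c1`

The ring in which the bonds change holds five atoms: N9, N5 and N3 of the azide, and C4 and C1 of the alkyne. The reaction as drawn is `C[N:9]=[N+:5]=[N-:3].C[C:1]#[C:4]c1cccc(F)c1>>C[n:9]1[n:5][n:3][c:4](-c2cccc(F)c2)[c:1]1C`. As drawn, from left to right, this step is a 1,3-dipolar cycloaddition of an azide to an alkyne. On the left, N9 carries a methyl group and is drawn with a double bond to N5, the central nitrogen, which bears a formal positive charge. N5 is in turn drawn double to N3, the terminal nitrogen, which bears a formal negative charge. In the alkyne, C1 carries a methyl group, C4 carries the fluorophenyl ring, and C1-C4 is drawn as a triple bond. Two bonds form: N9-C1 and N3-C4. No bond breaks as drawn. The drawing also fixes the pairing: N9, the nitrogen with the methyl group, meets C1, the carbon with the methyl group, while N3 meets C4, the carbon with the fluorophenyl ring. On the right, the five atoms stand in one ring, with N9, N5 and N3 in a row and C4 and C1 side by side. N5 takes no new partner: it stays bonded to N9 and N3 on both sides of the arrow. The two methyl groups and the fluorophenyl ring stay on their atoms.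

The energies here use the setting, unless another is named: electronic energy, B3LYP-D3(BJ)/def2-SVP, the gas phase, with a barrier measured from the complex of the two partners. The bond orders are of Wiberg's kind, in the IAO basis. Along the path, the atoms to look at are N9 and C1 on one side and N3 and C4 on the other. 26% into the stretch of the path in which the bonds change, the electronic energy at B3LYP-D3(BJ)/def2-SVP in the gas phase stands at 22.5 kcal/mol above the complex of the two partners; N9-C1 is 2.24 Å long (bond order 0.22), N3-C4 is 2.25 Å long (0.24). Where does the transition state lie? The transition state lies at 30% of the stretch of the path in which the bonds change. How high is the climb to it? The calculation gives a barrier that comes to 22.7 kcal/mol in electronic energy above the complex of the two partners at B3LYP-D3(BJ)/def2-SVP in the gas phase, set beside a barrier that comes to 26.3 kcal/mol in electronic energy above the complex of the two partners at ωB97M-V/def2-TZVP//B3LYP-D3(BJ)/def2-SVP in the gas phase. How far have the bond changes come at the transition state? Judged by how far the bond changes have come at the transition state, 21% on average (under 40% early, over 60% late), the transition state is early; the per cent of the stretch says where it lies on the way, which is another measure.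

Beyond the transition state, the same two pairs of atoms, N9 with C1 and N3 with C4, are again the ones to read. 98% into the stretch of the path in which the bonds change, the electronic energy at B3LYP-D3(BJ)/def2-SVP in the gas phase stands at 46.4 kcal/mol below the complex of the two partners; N9-C1 is 1.46 Å long (bond order 1.17), N3-C4 is 1.43 Å long (1.22). At 98% of that stretch the path is not yet at its end: the energy there lies 20.7 kcal/mol above the minimum at the product end of the path. Computed for this step is a reaction energy that comes to -67.1 kcal/mol in electronic energy between the minima at the two ends of the path at B3LYP-D3(BJ)/def2-SVP in the gas phase.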